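`CC1=CC(=O)[C@@]2(O[C@@H]2[C:5](CC(C)C)=[O:7])C(=O)N1.[IrH+:1]<-1<-2<-3<-45(<-[NH2:4]CC[N:6]5S(=O)(c5ccc(C)cc5)=O)<-[cH-]5[cH]4[cH]1[cH]2[cH]35`

Next to the metal sit a hydride, H1, and an amine nitrogen, N4, which carries H4, while the other nitrogen, N6, holds the sulfonyl group: `CC1=CC(=O)[C@@]2(O[C@@H]2[C:5](CC(C)C)=[O:7])C(=O)N1.[IrH+:1]<-1<-2<-3<-45(<-[NH2:4]CC[N:6]5S(=O)(c5ccc(C)cc5)=O)<-[cH-]5[cH]4[cH]1[cH]2[cH]35>>CC1=CC(=O)[C@@]2(O[C@@H]2[C@@H:5](CC(C)C)[OH:7])C(=O)N1.[Ir+:1]<-1<-2<-3<-45(<-[cH]6[cH]4[cH]3[cH]1[cH-]26)[N:6](CC[NH:4]5)S(c1ccc(C)cc1)(=O)=O`. In the starting complex Ir1 carries cyclopentadienyl and a tosylated ethylenediamine. An arrow shows a ligand atom that lends electrons to the metal, and neighbouring carbons with arrows are held side-on as one unit. The energies and coordinates stem from OrbMol v2, which is a neural network potential. The whole is neutral, as the charges drawn on the metal and on its ring cancel. The partner is an isobutyl ketone, with C5 double-bonded to O7, and C5 is attached to an epoxide that shares a carbon with a lactam ring. As drawn, the step is a transfer of two hydrogens, one from iridium and one from nitrogen, to a carbonyl group. In the drawing C5-H1 and O7-H4 form, and Ir1-H1 and N4-H4 break. The product is an alcohol on the same epoxide, C5 has a defined configuration, and N4 keeps a hydrogen of its own. At the start and at the end the two drawn molecules lie together as a single complex.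

The picture leaves several questions open. Does H1 reach C5 ahead of H4 reaching O7? How straight is the path of H4? What happens to the carbonyl bond, and does the diamine keep its grip on the metal? What does the whole step cost?

Take the departing hydrogens first. Ir1-H1 runs from 1.60 Å at the start to 1.93 Å in the transition structure, and N4-H4 passes from 1.02 Å at the start to 1.19 Å at the saddle point. At the transition state the hydride lies nearer to carbon than to the metal but still bridges both, and the proton is on the move. At the saddle point the angle N4-H4-O7 comes to 164°. Now take the arriving hydrogens. C5-H1 is 1.25 Å at the saddle and 1.10 Å at the end, and O7-H4 is 0.97 Å at the end. The saddle-point length of O7-H4 is left out, as the method fixes it less well. The heavy atoms tell the rest. O7-C5 moves from 1.21 Å through 1.33 Å in the transition state to 1.42 Å. Ir1-N4 goes from 2.13 Å through 2.08 Å in the transition state to 1.91 Å, and Ir1-N6 passes from 2.09 Å through 2.06 Å at the saddle to 2.02 Å.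

Now for the energies. OrbMol v2 imitates ωB97M-V/def2-TZVPD; a small network trained at this level on like steps corrected its electronic energies. Electronic energies contain no zero-point energy, and a hydrogen moves in this step. Gas-phase electronic energy is meant, counted from the starting form. The step demands a climb of 29.6 kcal/mol to the saddle point. Only one starting conformer and arrangement of the partners was followed. Counted from the start, the final form is 7.1 kcal/mol higher, which leaves a return barrier of 22.5 kcal/mol. Just this one step of the cycle was computed.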